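The forecaster could see two drawn reactants, `[H]/N=[CH:3]/N` and `O[OH:1]`, the two products `[H][H]` and `[H]/N=[C:3](/N)[O:1]O`, and the list of bonds that change. Nothing computed lay before it, whether a geometry, a bond order or an energy. What the drawings show is plain enough. C3 carries H3 together with an imine nitrogen and an amino group. O1 carries H1 and the second oxygen. Between reactants and products C3-H3 breaks and O1-H1 breaks, while H3-H1 forms and C3-O1 forms. The four reacting atoms close a ring of four at the transition state.

From the structures one would expect a four-membered exchange that releases dihydrogen to be costly. The forecaster argued that such an arrangement would be cramped and electronically ill matched. It reasoned that H3 could leave with hydride character, and that the two nitrogen substituents would stabilise the carbon left behind. The forecaster pictured H1 as protic, and it thought that this pairing of unlike hydrogens should bring some relief. The forecaster judged that the carbon-hydrogen bond at an unsaturated carbon would nevertheless be strong, so it expected the barrier to remain very high. On geometry, the forecaster reasoned that C3 could tolerate the loss of H3 before O1 was attached. C3-H3 was therefore expected to be considerably stretched at the saddle point, and C3-O1 was expected to be long there, short of its final single-bond value. The forecaster assumed a nearly even energy balance between the two sides. Weighing a heavily broken carbon-hydrogen bond against a slower carbon-oxygen bond, it concluded that the transition state would be central.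

The saddle point and the energies are the RGD1 data set's: electronic energies at B3LYP-D3/TZVP in the gas phase, each side as the set optimised it, each molecule on its own. The set assigned the saddle point to this reaction with a trained classifier and reports no path followed from it at a DFT level. Bond orders (Wiberg, IAO basis) and IAO charges are ours, at B3LYP-D3(BJ)/def2-SVP on the set's geometries.

The geometry of the four-membered ring comes before the energies. The optimised saddle point has C3-H3 measuring 1.77 Å at the transition state. For that bond, the forecast of 1.55 Å for C3-H3 was 0.22 Å too short. The contact between carbon and oxygen appears as C3-O1 measuring 2.13 Å. The forecast of 1.90 Å for C3-O1 was 0.23 Å too short. The other two edges of the ring complete the picture, with H3-H1 measuring 0.94 Å and O1-H1 measuring 1.33 Å.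

The bond orders describe the same structure in another currency. On the two bonds at carbon: C3-H3 has made 78% of its change in bond order, and C3-O1 has made 29% of its change in bond order. For the two bonds at H1, H3-H1 has made 51% of its change in bond order, and O1-H1 has made 62% of its change in bond order. Within this one structure, at the transition state, C3-H3 is further along than C3-O1. Over the ring as a whole, on average the four forming and breaking bonds stand at 55% of their change in bond order at the transition state. The spread among the four shares is summarised by a synchronicity of 0.82 at the transition state. As to where the saddle point stands between the two sides, the blind forecast that the transition state would be central holds: the transition state is central.

The energies remain. The balance between the two sides is a 10.7 kcal/mol reaction energy. At this level the reaction lies further uphill than the nearly even balance that the forecaster assumed. The back reaction meets a reverse barrier above the separate products that comes to 61.1 kcal/mol. In the forward direction the calculation finds a barrier above the separate reactants that comes to 71.8 kcal/mol. Against that figure, the blind forecast of 78.0 kcal/mol for the barrier was 6.2 kcal/mol too high.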